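A: The forecaster's first look fell on this step: `C[C@@]1(C(F)(F)F)C[C@H:4]2[C:8](=O)[O:5][C@@H:7]1[CH:3]=[CH:6]2>>O=[C:8]=[O:5].C[C@@]1(C(F)(F)F)C[CH:4]=[CH:6][CH:3]=[CH:7]1`. As drawn, from left to right, this step is a retro-Diels-Alder loss of carbon dioxide from the bicyclic adduct of a 2-pyrone and an alkene.

B: What does the drawing itself fix?

A: A bridge of C8 and O5 links C4 to C7, and C3 and C6 share the double bond of the other bridge. The carbon next to C7 bears a methyl and a trifluoromethyl group. C4-C8 and C7-O5 break, C4-C6 and C3-C7 rise to double bonds, and C6-C3 drops to a single bond.

B: And the forecaster's first thought on that?

A: The forecaster pictured electrons moving around one cycle of atoms in a single event. It reasoned that the barrier would come from breaking two bonds at once. It thought the growing diene and the new carbon-oxygen double bond would repay only part of that cost.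

B: What about the trifluoromethyl group?

A: The forecaster judged its net effect on the barrier to be small.

B: And the two breaking bonds at the saddle point?

A: The forecaster reasoned that the carbon-oxygen bond was the weaker and more polar of the two. It expected that bond to be the shorter one at the transition state, with the carbon-carbon bond stretched further.

B: What look did it give the saddle point as a whole?

A: The forecaster pictured both bonds stretched yet unbroken and the diene only partly formed, and it concluded that the transition state would be central.

B: Now the calculation. What are the energies?

A: Energies are given in enthalpy at ωB97M-V/def2-TZVP//B3LYP-D3(BJ)/def2-SVP in the gas phase and a barrier is counted from the reactant at its lowest located minimum, unless something else is named. Between the two sides the calculation gives a -6.6 kcal/mol reaction energy at ωB97M-V/def2-TZVP//B3LYP-D3(BJ)/def2-SVP in the gas phase, in enthalpy, between the separate, relaxed molecules of the two sides.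

B: And the climb?

A: The path passes over a 37.1 kcal/mol barrier at ωB97M-V/def2-TZVP//B3LYP-D3(BJ)/def2-SVP in the gas phase, in enthalpy, above the reactant at its lowest located minimum. The blind forecast of 31.0 kcal/mol for the barrier in enthalpy above the reactant at its lowest located minimum at ωB97M-V/def2-TZVP//B3LYP-D3(BJ)/def2-SVP in the gas phase came out 6.1 kcal/mol too low.

B: Take the carbon-carbon bond.

A: The optimised structures have C4-C8 measuring 1.53 Å at the reactant end of the path and C4-C8 measuring 1.77 Å at the transition state. The forecast of 2.25 Å for C4-C8 came out 0.48 Å too long.

B: And on the oxygen side?

A: There the path runs from C7-O5 measuring 1.45 Å at the reactant end of the path to C7-O5 measuring 2.19 Å at the transition state. The forecast of 2.10 Å for C7-O5 came out 0.09 Å too short, which counts as a hit.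

B: What of the bonding at the saddle point?

A: By bond order is meant the Wiberg bond order in the IAO basis, by charge the IAO charge, at B3LYP-D3(BJ)/def2-SVP. The two breaking bonds have a C4-C8 bond order of 0.60 at the transition state and a C7-O5 bond order of 0.27. The carbon frame has a C4-C6 bond order of 1.27, a C3-C7 bond order of 1.46 and a C6-C3 bond order of 1.44. The departing carbon dioxide unit has an O5-C8 bond order of 1.50.

B: How do the two breaking bonds stand to each other?

A: The computed structure has a synchronicity of 0.68 at the transition state. The path runs in one stage, and along the path C7-O5 changes before C4-C8.

B: Where does the saddle point stand between the two ends?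

A: C4-C8 stands at 36% of its change in bond order at the transition state, and C7-O5 stands at 70% of its change in bond order. On average the two breaking bonds stand at 53% of their change in bond order. The blind forecast that the transition state would be central holds: this is a central transition state.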